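`c1cc(C2CCC2)c[c:8]([N+:3]#[C-:2])c1`

Read from the structures as drawn, C8 is a carbon of a benzene ring, C8 bears N3, and N3 carries C2 as the end atom of an isocyano group; a cyclobutyl group stands on the ring carbon meta to C8: `c1cc(C2CCC2)c[c:8]([N+:3]#[C-:2])c1>>c1cc(C2CCC2)c[c:8]([C:2]#[N:3])c1`. The step drawn here, read from left to right, is a rearrangement of an isocyanide to a nitrile.

Which atoms carry formal charges in the reactant? N3 bears a positive formal charge and C2 a negative one. N3 has two neighbours, C8 and C2, and is joined to C2 by a triple bond. C2 has N3 as its one neighbour. The two charges cancel, and the molecule as a whole is neutral.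

What surrounds the reacting atoms? C8 has two ring neighbours, and each of them bears a hydrogen. One of these neighbours links C8 to the ring carbon with the cyclobutyl group. That group is a saturated ring of four carbons, joined through one of them to the benzene ring. The benzene ring carries these two groups and hydrogens on its other four carbons.

Which bonds change? C8-C2 forms and C8-N3 breaks. The carbon-nitrogen triple bond is drawn on both sides, and N3 and C2 remain joined. Reactant and product hold the same atoms, with nothing entering or leaving.

What is new in the product? C8 now bears C2, the carbon of a cyano group. N3 is now the end atom, bonded to C2 alone, and both atoms are drawn uncharged.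

Geometries from B3LYP-D3(BJ)/def2-SVP; on them electronic energies in the gas phase, barriers from the reactant at its lowest located minimum. At B3LYP/def2-SVP this step's barrier is 41.9 kcal/mol, at B3LYP-D3(BJ)/def2-SVP 42.1 kcal/mol: a move by +0.2 kcal/mol. For that change the class's median is +0.2 kcal/mol over 192 steps computed alike; eight of ten lie between -0.1 kcal/mol and +0.4 kcal/mol; this step lies inside that span. The class's median move, +0.2 kcal/mol, is small: what counts on a next step of this class computed alike is the allowance: the barrier at B3LYP/def2-SVP with the median added came within 0.3 kcal/mol of the barrier at B3LYP-D3(BJ)/def2-SVP in eight of ten or more of these steps. On this step itself 41.9 kcal/mol with the median added gives 42.1 kcal/mol, 0.0 kcal/mol from the 42.1 kcal/mol at B3LYP-D3(BJ)/def2-SVP: within that allowance.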